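`FC(F)(F)[C:1]1=[C:6](c2ccccc2Cl)[CH2:3][N:9]=[N:8][CH2:7]1>>FC(F)(F)[C:1]([C:6](c1ccccc1Cl)=[CH2:3])=[CH2:7].[N:9]#[N:8]`

`FC(F)(F)[C:1]1=[C:6](c2ccccn2)[CH2:3][N:9]=[N:8][CH2:7]1>>FC(F)(F)[C:1]([C:6](c1ccccn1)=[CH2:3])=[CH2:7].[N:9]#[N:8]`

Read from left to right, both reactions drawn here are of one class: each is a retro-Diels-Alder loss of dinitrogen from a 3,6-dihydropyridazine to a diene.

Same in the 2-chlorophenyl member and the 2-pyridyl member: the reactant is a six-membered ring holding two neighbouring nitrogens joined by a double bond, a carbon-carbon double bond opposite them, and two methylene groups between those two units. Going round the ring by the labels: C1, C6, C3, N9, N8, C7, and back to C1. C1 carries the trifluoromethyl group and is double-bonded to C6. C3 and C7 are the methylene carbons, each bound to one nitrogen. Both members break the same two bonds, C3-N9 and C7-N8, and no new bond joins atoms that were apart in the ring. The remaining ring bonds are redrawn: C3-C6 rises to a double bond, C1-C7 rises to a double bond, C6-C1 drops to a single bond, and N8-N9 rises to a triple bond.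

The one change between the members is the group on C6. In the 2-chlorophenyl member it is a benzene ring with chlorine on the position next to the point of attachment; in the 2-pyridyl member it is a pyridine ring attached through the carbon next to its ring nitrogen. C6 keeps all three of its neighbours and is bonded to C3, which loses its bond to N9. The group therefore sits next to a reacting atom. The products of each member are dinitrogen, made of N8 and N9, and an open-chain diene with methylene ends C3 and C7, carrying the trifluoromethyl group on C1 and the changed group on C6.

Each structure is optimised at B3LYP-D3(BJ)/def2-SVP, and the harmonic frequencies are computed on it at the same level; which barrier is the lower is said only for gaps over 1.0 kcal/mol; the barriers are told at B3LYP-D3(BJ)/def2-SVP, in the gas phase, all of them; a barrier means, for both members, the height above the reactant at its lowest located minimum; for the free energies every molecule counts as an ideal gas at 1 atm and 298.15 K.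

For the 2-chlorophenyl member the barrier in electronic energy is 10.8 kcal/mol, for the 2-pyridyl member it is 13.0 kcal/mol; the 2-chlorophenyl member's is the lower by 2.2 kcal/mol.

The 2-chlorophenyl member's barrier stands at 8.8 kcal/mol and the 2-pyridyl member's at 10.8 kcal/mol in free energy: the two lie 2.0 kcal/mol apart, and the 2-chlorophenyl member has the lower barrier.

Between electronic energy and free energy the two barriers move by -2.0 kcal/mol (the 2-chlorophenyl member) and -2.2 kcal/mol (the 2-pyridyl member); the gap, the 2-pyridyl member's barrier less the 2-chlorophenyl member's, goes from +2.2 kcal/mol to +2.0 kcal/mol: a move of 0.2 kcal/mol.

Over 315 counted pairs, made of 253 reactions of this class, barriers move by 1.8 kcal/mol in the median, gaps by 0.4 kcal/mol, each taken without its sign; in eight of ten pairs the gap moves by 0.7 kcal/mol at most; the order that is called in electronic energy, in 144 pairs, stands in free energy in 120, is turned round in none and is too close to call in 24; the count holds this pair too.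

With a further pair of the class in view, what the gap is in electronic energy serves as the estimate in free energy, and 0.7 kcal/mol is what eight of ten keep within; the barriers themselves move at least twice as far: 1.8 kcal/mol in the median against 0.4 kcal/mol; how true the harmonic treatment is lies outside these numbers.

With 0.2 kcal/mol, the move of this pair's gap lies within the 0.7 kcal/mol that eight of ten keep; the pair's order holds: the 2-chlorophenyl member has the lower barrier in electronic energy and in free energy.

How often such an estimate holds was counted on some computed cases of the class; for further cases it may hold less often.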